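Start with what the forecaster could see: the structures, the bonds that change, the level and the medium. It could see no number of the calculation, and you begin from the same place. The step as drawn is `CC[C:1](C)=[N+:9]=[N-:4].C[C:5]#[C:8]C(F)F>>CC[C@:1]1(C)[N:9]=[N:4][C:5](C)=[C:8]1C(F)F`. As drawn, from left to right, this step is a 1,3-dipolar cycloaddition of a diazo compound to an alkyne. Partner A is `CC[C:1](C)=[N+:9]=[N-:4]`, which bears C1, N4 and N9, and partner B is `C[C:5]#[C:8]C(F)F`, which bears C5 and C8. On C1 sit an ethyl and a methyl group, C5 carries a methyl group and C8 carries a difluoromethyl group. Two bonds form, C1-C8 and N4-C5, and they close a five-membered ring in which N9 and N4 stand next to each other.

What would you reason from that alone? The forecaster reasoned that the ethyl and methyl groups should make partner A electron-rich, with C1 as its nucleophilic end. It reasoned that the two fluorines should pull electron density away and make C8 the more electrophilic alkyne carbon, but this ranking is probably mistaken, as their pull should make the far carbon, C5, the more electrophilic one. The forecaster concluded that the pairing of C1 with C8, which it took to be matched, should make the step reasonably fast. What about the two new bonds? The forecaster expected C1-C8 to be the shorter of the two at the transition state because the carbon end of partner A should lead the attack. It reasoned that N4-C5 should stay longer because the nitrogen end would be the less nucleophilic terminus and, on its earlier premise about the alkyne, C5 the less activated carbon. The forecaster argued that the conversion to the ring should be strongly exothermic. It concluded that both new bonds should still be long at the transition state and that the transition state should be early.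

Now open the calculation. For all that comes next, energies are given in electronic energy at ωB97M-V/def2-TZVP//B3LYP-D3(BJ)/def2-SVP in the gas phase and a barrier is counted from the complex of the two partners, unless something else is named. The path has a single stage. How high is the climb? The calculation gives a barrier of 15.1 kcal/mol above the complex of the two partners, in electronic energy at ωB97M-V/def2-TZVP//B3LYP-D3(BJ)/def2-SVP in the gas phase. The blind forecast of 14.0 kcal/mol for the barrier in electronic energy above the complex of the two partners at ωB97M-V/def2-TZVP//B3LYP-D3(BJ)/def2-SVP in the gas phase lies 1.1 kcal/mol under the calculated value and counts as a hit. And the step as a whole comes with a reaction energy of -56.5 kcal/mol between the minima at the two ends of the path, in electronic energy at ωB97M-V/def2-TZVP//B3LYP-D3(BJ)/def2-SVP in the gas phase.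

Which pairing of frontier orbitals has the narrower gap? The gap from the HOMO of partner B to the LUMO of partner A at B3LYP-D3(BJ)/def2-SVP, 6.8 eV, is larger than the gap from the HOMO of partner A to the LUMO of partner B at B3LYP-D3(BJ)/def2-SVP, 5.6 eV.

Turn now to the geometry of the transition state. The optimised structure has a C1-C8 distance of 2.33 Å at the transition state. The forecast of 2.25 Å for C1-C8 is 0.08 Å shorter than the calculated value and counts as a hit. The other forming bond shows an N4-C5 distance of 2.31 Å. The forecast of 2.45 Å for N4-C5 is 0.14 Å longer than the calculated value and counts as a hit. For scale, the product end of the path has a C1-C8 distance of 1.51 Å at the product end of the path and an N4-C5 distance of 1.44 Å.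

How far have the bonds come? Here by bond order is meant the Wiberg bond order in the IAO basis, by charge the IAO charge, at B3LYP-D3(BJ)/def2-SVP. The bond order of C1-C8 at the transition state, 0.25, and that of N4-C5, 0.24, are about the same. For the bonds already present in the partners you find C8-C5 with a bond order of 2.49 at the transition state, N9-N4 with a bond order of 2.27 and C1-N9 with a bond order of 1.31. Put as progress, C1-C8 stands at 26% of its change in bond order, and N4-C5 stands at 23% of its change in bond order. The two forming bonds give a synchronicity of 0.94 at the transition state. The two forming bonds have made 24% of their change in bond order on average at the transition state. The blind forecast that the transition state would be early holds: the transition state is early.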